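`FC(F)[C:7]#[N+:4][S-:8].C[C:6](C)=[CH:1]C=O>>C[C:6]1(C)[C:7](C(F)F)=[N:4][S:8][C@H:1]1C=O`

`FC(F)[C:7]#[N+:4][S-:8].CC(=O)O[CH:1]=[C:6](C)C>>CC(=O)O[C@@H:1]1[S:8][N:4]=[C:7](C(F)F)[C:6]1(C)C`

One class holds both reactions shown: taken from left to right as drawn, either one is a 1,3-dipolar cycloaddition of a nitrile sulfide to an alkene.

Both left-hand sides hold the same nitrile sulfide, `FC(F)[C:7]#[N+:4][S-:8]`, in which C7 carries a difluoromethyl group and a triple bond to N4, and N4, with a formal positive charge, is bonded to S8, with a formal negative charge. Its partner is an alkene with a C6-C1 double bond, two methyl groups on C6, and on C1 one hydrogen and the group that is changed: `C[C:6](C)=[CH:1]C=O` in the formyl member, `CC(=O)O[CH:1]=[C:6](C)C` in the acetoxy member. Each right-hand side is a single molecule with a five-membered ring of C1, C6, C7, N4 and S8: `C[C:6]1(C)[C:7](C(F)F)=[N:4][S:8][C@H:1]1C=O` in the formyl member, `CC(=O)O[C@@H:1]1[S:8][N:4]=[C:7](C(F)F)[C:6]1(C)C` in the acetoxy member. In both members, C7-C6 and S8-C1 are new bonds. C7-N4 is drawn double on the right-hand side, C6-C1 drops to a single bond, and both formal charges are gone. The changed group is joined to C1 through its carbonyl carbon in the formyl member and through an oxygen atom in the acetoxy member. On each side it sits directly on C1, an atom whose bonds change: on the left-hand side an alkene carbon, on the right-hand side a ring carbon bonded to S8 and C6.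

Which member has the lower, that is the more negative, reaction energy is said only for differences above 1.0 kcal/mol; what is compared throughout is the electronic reaction energy in the gas phase; the four numbers rest on the structures optimised at B3LYP-D3(BJ)/def2-SVP; a reaction energy is, for both members, the difference between the separate, relaxed molecules of the two sides, left-hand side subtracted from right-hand side. The reaction energies at B3LYP/def2-SVP are -35.6 kcal/mol (the formyl member) and -40.6 kcal/mol (the acetoxy member): a difference of 5.0 kcal/mol, and the acetoxy member lies lower. For the reaction energy at B3LYP-D3(BJ)/def2-SVP the calculation returns -46.3 kcal/mol for the formyl member and -51.6 kcal/mol for the acetoxy member, so that the acetoxy member lies 5.3 kcal/mol lower. Subtracting the formyl member's reaction energy from the acetoxy member's gives the energy of a formal exchange: the acetoxy member's reaction forwards, the formyl member's backwards. The step from B3LYP/def2-SVP to B3LYP-D3(BJ)/def2-SVP changes the reaction energy of the formyl member by -10.7 kcal/mol and that of the acetoxy member by -11.0 kcal/mol: the difference goes from -5.0 kcal/mol to -5.3 kcal/mol, a change of 0.3 kcal/mol. Within the class (1,131 counted pairs from 621 reactions), signs aside, the median is 10.1 kcal/mol for a reaction energy's shift and 0.9 kcal/mol for a difference's change, and 1.9 kcal/mol bounds the change in eight pairs out of ten; of 879 pairs with a lower member at B3LYP/def2-SVP, that member is still the lower at B3LYP-D3(BJ)/def2-SVP in 792, the other one in 6, and the call is too close in 81; this pair is part of that count. If a further pair from the class is to be judged, carry the difference at B3LYP/def2-SVP over unchanged; eight times out of ten the difference at B3LYP-D3(BJ)/def2-SVP lies within 1.9 kcal/mol of that; the ranking is kept in 792 of 879 ranked pairs; the 0.9 kcal/mol of a difference compares with 10.1 kcal/mol for a reaction energy on its own: at least double; what is measured is the change of level, not the error of either level. For this pair the rule is off by 0.3 kcal/mol, a miss within the 1.9 kcal/mol that covers eight pairs in ten; the ranking is the same both times: the acetoxy member lies lower at B3LYP/def2-SVP and at B3LYP-D3(BJ)/def2-SVP.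

How often such an estimate holds was counted on some computed cases of the class; for further cases it may hold less often.

With the geometries unchanged, a better level, ωB97M-V/def2-TZVP, gives reaction energies of -56.6 kcal/mol for the formyl member and -61.0 kcal/mol for the acetoxy member.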